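In `[BH3-:1][NH2+:3]C1CC1`, N3 carries a cyclopropyl ring, H3 and a further hydrogen, and carries B1 as well, which holds H1 and two further hydrogens. Nitrogen bears a formal positive charge and boron a formal negative one. In `C[C:9](=[O:8])CCC#N`, the carbonyl carbon C9 carries a methyl group and a two-carbon chain that ends in a cyano group, and O8 is doubly bonded to it. The reaction as drawn is `C1CC1[NH2+:3][BH3-:1].C[C:9](CCC#N)=[O:8]>>C1CC1[NH:3][BH2:1].C[C@@H:9](CCC#N)[OH:8]`. As drawn, from left to right, this step is a transfer of two hydrogens from an amine borane to a carbonyl group. The H3-N3 and B1-H1 bonds break, and the H3-O8 and H1-C9 bonds form. C9-O8 drops to a single bond.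

How high is the saddle point of this step? Does that height stay put when the kind of energy changes? And from which zero is it counted? The bare electronic energy is the place to start. Unless the sentence names something else, read every energy as electronic energy at ωB97M-V/def2-TZVP on geometries from B3LYP-D3(BJ)/def2-SVP in the gas phase and every barrier as measured from the separated molecules. The calculation assigns the step a barrier of 6.3 kcal/mol at ωB97M-V/def2-TZVP//B3LYP-D3(BJ)/def2-SVP in the gas phase, in electronic energy, above the separated molecules.

With zero-point energy included, the step has a barrier of 6.1 kcal/mol at ωB97M-V/def2-TZVP//B3LYP-D3(BJ)/def2-SVP in the gas phase, in electronic energy with zero-point energy, above the separated molecules. Enthalpy comes next, with a barrier of 5.0 kcal/mol at ωB97M-V/def2-TZVP//B3LYP-D3(BJ)/def2-SVP in the gas phase, in enthalpy, above the separated molecules. The harmonic treatment of free energy then gives a barrier of 20.5 kcal/mol at ωB97M-V/def2-TZVP//B3LYP-D3(BJ)/def2-SVP in the gas phase, in free energy (harmonic, 1 atm), above the separated molecules. The treatment of low modes after Grimme gives each vibration an entropy between that of a harmonic oscillator and that of a free rotor, the closer to the rotor the softer the vibration, while zero-point energy and enthalpy stay harmonic. With that treatment the step has a barrier of 20.4 kcal/mol at ωB97M-V/def2-TZVP//B3LYP-D3(BJ)/def2-SVP in the gas phase, in free energy (low modes after Grimme, 1 atm), above the separated molecules. The standard state is the remaining choice. The harmonic treatment now gives a barrier of 18.6 kcal/mol at ωB97M-V/def2-TZVP//B3LYP-D3(BJ)/def2-SVP in the gas phase, in free energy (harmonic, 1 M), above the separated molecules. The treatment of low modes gives a barrier of 18.5 kcal/mol at ωB97M-V/def2-TZVP//B3LYP-D3(BJ)/def2-SVP in the gas phase, in free energy (low modes after Grimme, 1 M), above the separated molecules.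

From where is the barrier counted? The two partners also form a complex, and that minimum serves as a second zero. Counted from it, the step has a barrier of 17.1 kcal/mol at ωB97M-V/def2-TZVP//B3LYP-D3(BJ)/def2-SVP in the gas phase, in electronic energy, above the complex of the two partners. The same zero gives a barrier of 17.3 kcal/mol at ωB97M-V/def2-TZVP//B3LYP-D3(BJ)/def2-SVP in the gas phase, in free energy (low modes after Grimme, 1 atm), above the complex of the two partners. How far apart do the two zeros lie? Counted from the complex of the two partners the barrier in electronic energy at B3LYP-D3(BJ)/def2-SVP in the gas phase is 13.5 kcal/mol higher than counted from the separated molecules. Keep basis-set superposition in mind: with a double-zeta basis, partners that sit close use each other's basis functions, so the complex and the saddle point both come out a few kcal/mol too low relative to the separated molecules.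

What remains is where the step leads. The step has a reaction energy of -14.6 kcal/mol at B3LYP-D3(BJ)/def2-SVP in the gas phase, in electronic energy, between the minima at the two ends of the path. The step also has a reaction energy of -15.6 kcal/mol at ωB97M-V/def2-TZVP//B3LYP-D3(BJ)/def2-SVP in the gas phase, in electronic energy, between the minima at the two ends of the path.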